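A: Start with what the forecaster could see. It had the drawn reactant `C=[C:9](N)[CH2:3][C:4](=C)[O:7]C`, the two products `C=C=C` and `C=C(N)OC`, the list of bonds that change, and the method. It had no energy, no length, no charge from the calculation.

B: And the drawn structures say what?

A: The methoxy oxygen O7 sits on C4. The methylene carbon C3 links C4 to C9, and C9 carries the amino group. In the step, C9-O7 forms, C3-C9 breaks and C4-O7 breaks. The reacting atoms C4, C3, C9 and O7 make a ring of four atoms at the transition state.

B: How did the forecaster get from there to a barrier?

A: The forecaster pictured one loop of electrons around those four atoms. The forecaster judged such a small cyclic array geometrically and orbitally awkward, so it expected a costly passage. The forecaster reasoned that the amino group could support cationic character at C9 as C3 leaves, and that this would make C9 receptive to the incoming oxygen. It thought the oxygen would leave C4 with its electron pair, and that the growing cumulated fragment would take up the charge. The forecaster concluded that this polarisation should ease the climb. It also expected the cost of making a cumulated diene to work against that relief.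

B: And the geometry?

A: The forecaster pictured an oxygen bridging the two carbon fragments. It expected C4-O7 to be strongly stretched, and it expected C9-O7 to be somewhat longer still. The forecaster thought both oxygen bonds would be roughly midway, so it guessed a central transition state.

B: Then the saddle point itself. What kind of motion defines it?

A: The optimised structure has a single imaginary frequency of 388i cm-1. Within that mode, C9-O7 makes up 49% of the stretching of the three forming and breaking bonds in the imaginary mode, and C3-C9 makes up 41% of the stretching of the three forming and breaking bonds in the imaginary mode.

B: Take the new bond to oxygen.

A: The calculation finds C9-O7 at 1.66 Å at the transition state, on its way to C9-O7 at 1.37 Å at the product end of the path. On that distance, the blind forecast of 2.12 Å for C9-O7 at the transition state was 0.46 Å too long.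

B: Now the old bond to oxygen.

A: It starts as C4-O7 at 1.35 Å at the reactant end of the path, and the saddle point shows C4-O7 at 1.49 Å at the transition state. The forecast of 1.98 Å for C4-O7 was 0.49 Å too long.

B: The carbon-carbon bond was given no guessed length. Where does it stand?

A: The path begins with C3-C9 at 1.52 Å at the reactant end of the path and reaches C3-C9 at 2.36 Å at the transition state.

B: Lengths alone do not say how much bonding is left. What is counted, and how?

A: A word on definitions: charges are IAO charges and bond orders are Wiberg bond orders in the IAO basis, at B3LYP-D3(BJ)/def2-SVP. By that count, the bond order of C3-C9 at the transition state, 0.23, is smaller than that of C4-O7, 0.80. The computed structure also has a bond order of 0.57 for C9-O7 at the transition state and a bond order of 1.31 for C3-C4.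

B: How far has each bond come?

A: C3-C9 has covered 76% of the way to its product bond order, C9-O7 has covered 56% of the way to its product bond order, and C4-O7 has covered 26% of the way to its product bond order. Along the whole route, along the path C4-O7 lags behind C3-C9, and the path has a single stage.

B: And averaged?

A: On average the three forming and breaking bonds stand at 53% of their change in bond order at the transition state. For the place of the saddle point, the blind forecast that the transition state would be central holds: the transition state is central.

B: What do the charges on the carbon that is let go look like?

A: The calculation has C3 with a charge of -0.25 e at the reactant end of the path and then C3 with a charge of -0.52 e at the transition state. Its former partner goes from C9 with a charge of 0.14 e at the reactant end of the path to C9 with a charge of 0.26 e at the transition state.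

B: Energies, then. By which convention?

A: For the energies, what follows is electronic energy at M06-2X/def2-TZVP on geometries from B3LYP-D3(BJ)/def2-SVP in the gas phase wherever nothing else is named, with each barrier counted from the minimum at the reactant end of the path. The two fragments come out with a reaction energy of 35.4 kcal/mol in electronic energy between the minima at the two ends of the path at M06-2X/def2-TZVP//B3LYP-D3(BJ)/def2-SVP in the gas phase.

B: How high is the climb?

A: The four-atom ring costs a barrier of 98.7 kcal/mol in electronic energy above the minimum at the reactant end of the path at M06-2X/def2-TZVP//B3LYP-D3(BJ)/def2-SVP in the gas phase. Against that number, the blind forecast of 48.0 kcal/mol for the barrier in electronic energy above the minimum at the reactant end of the path at M06-2X/def2-TZVP//B3LYP-D3(BJ)/def2-SVP in the gas phase was 50.7 kcal/mol too low.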